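`CO[C:4](=[CH2:7])[O:8][CH2:6][C:3](C(=O)N(C)C)=[CH2:9]>>CO[C:4]([CH2:7][CH2:9][C:3](C(=O)N(C)C)=[CH2:6])=[O:8]`

`CO[C:4]([O:8][CH2:6][C:3](F)=[CH2:9])=[CH2:7]>>CO[C:4](=[O:8])[CH2:7][CH2:9][C:3](F)=[CH2:6]`

The pair shown is made of two reactions of a single class: each time, from left to right as drawn, a Claisen-type [3,3]-sigmatropic rearrangement of an allyl vinyl or allyl aryl ether, sulfide or amine.

One change separates the two structures: the dimethylcarbamoyl member has a dimethylcarbamoyl group on C3 where the fluoro member has a fluoro group. Each left-hand side is one open-chain molecule: C4 carries a methoxy group and is double-bonded to the methylene C7, O8 links C4 to the methylene C6, C6 is bonded to C3, and C3 is double-bonded to the methylene C9. Each right-hand side is again one open-chain molecule, with C4 now the carbon of a methyl ester group and C6 a methylene end on C3. The chain there runs from the ester group through C7 and C9 to C3. For both members, C7-C9 is the new bond and O8-C6 is lost. C4-O8 rises to a double bond, C7-C4 drops to a single bond, C6-C3 rises to a double bond, and C3-C9 drops to a single bond. On each side of both reactions, the changed group is bonded directly to C3, an atom whose bonds change, and stands next to C6 and C9, the atoms of the lost bond and the new bond.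

Neither the level nor the medium changes: each number is a reaction energy at B3LYP-D3(BJ)/def2-SVP in the gas phase; either member's reaction energy is a difference between the reactant and the product, each at its lowest located minimum: right-hand side less left-hand side; the same structures, optimised at B3LYP-D3(BJ)/def2-SVP, are used for both kinds of energy, and the harmonic frequencies come from that level; lower means further towards the negative; at 1.0 kcal/mol or less apart, two reaction energies are too close to call; each free energy is that of ideal gases at 1 atm and 298.15 K.

In electronic energy, -38.2 kcal/mol is computed as the reaction energy of the dimethylcarbamoyl member, -37.6 kcal/mol as that of the fluoro member; the two differ by 0.6 kcal/mol: too close to call.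

The dimethylcarbamoyl member has a reaction energy of -36.8 kcal/mol in free energy, the fluoro member one of -38.0 kcal/mol; the two differ by 1.2 kcal/mol, with the fluoro member the lower.

Run the fluoro member's reaction forwards and the dimethylcarbamoyl member's backwards, on paper: the energy of that exchange is the fluoro member's reaction energy less the dimethylcarbamoyl member's.

The step from electronic energy to free energy changes the reaction energy of the dimethylcarbamoyl member by +1.4 kcal/mol and that of the fluoro member by -0.4 kcal/mol; the difference was +0.6 kcal/mol and becomes -1.2 kcal/mol: a change of 1.8 kcal/mol.

The count for this class covers 1,477 pairs built from 1,515 reactions: the median shift of a reaction energy is 0.7 kcal/mol in size, the median change of a difference 0.6 kcal/mol; eight in ten differences change by 1.2 kcal/mol or less; a lower member can be named in electronic energy in 1,083 pairs: in free energy the same member is lower in 939, the other in none, and the call is too close in 144; the pairs counted for the class include this pair.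

If a pair is a new one of this class, the difference in electronic energy is kept as the estimate in free energy, with 1.2 kcal/mol either way covering eight cases out of ten; the lower member stays the lower in 939 of 1,083 pairs that can be ranked; a difference changes by 0.6 kcal/mol in the median, a reaction energy on its own shifts by 0.7 kcal/mol: more, though not twice as much; whether the harmonic treatment is right in itself, these counts do not say.

In this pair the difference changes by 1.8 kcal/mol, outside the rule's 1.2 kcal/mol; the call is too close in electronic energy; in free energy the lower reaction energy belongs to the fluoro member.

How often such an estimate holds was counted on some computed cases of the class; for further cases it may hold less often.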